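What did the forecaster have in hand, and what was missing? It had the drawn reactant `N#C[C@H]([NH2:3])[CH:4]1C[CH2:5]1`, the drawn product `CC[C-]1[NH2+][C@H]1C#N`, and the list of bonds that change. It had no energy, no distance and no bond order.

The drawings themselves say this. C4 is a carbon of the three-membered carbon ring and carries H4. The amino nitrogen N3 sits on the neighbouring carbon, which also bears the cyano group. In the product C4-C5 is broken, C4-H4 is broken, C5-H4 is a new bond, and N3-C4 closes a three-membered ring that contains nitrogen. N3 is drawn with a positive formal charge and C4 with a negative one, and C5 ends an ethyl chain.

How would one get from there to a barrier? The forecaster reasoned that four bonds would have to change at once on a small framework. It reasoned that the separated charges of the product would find nothing outside the molecule to steady them. The forecaster thought that the cyano group, placed on the other ring carbon, could give the negative carbon only weak relief. It expected no gain from trading one three-membered ring for another. It pictured H4 as shared between two carbons whose own bond would be dissolving. On all this the forecaster expected a barrier beyond what a normal thermal process would show.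

What of the look of the saddle point? The forecaster argued that the transition state should be late, since it judged the step to be costly in energy. It expected C4-H4 to be stretched past a normal bond of its kind. It expected N3-C4 to be partly made, and mistakenly pictured the nitrogen lone pair as supporting the charge that would develop on C4, a negative charge that the lone pair's donation creates rather than steadies.

Now the geometry, bond by bond. What must be known is where the four distances stand at the saddle point, and the calculation gives lengths of 2.34 Å for N3-C4 and 1.18 Å for C5-H4 and 1.53 Å for C4-H4 and 1.89 Å for C4-C5 at the transition state. For scale, the calculation gives a C4-H4 distance of 1.10 Å at the reactant end of the path and a C4-C5 distance of 1.50 Å. At the other end it gives an N3-C4 distance of 1.53 Å at the product end of the path and a C5-H4 distance of 1.10 Å.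

Distances alone do not say how much bonding is left. A word on definitions is needed here: the charges are IAO charges and the bond orders are of Wiberg's kind, in the IAO basis, at B3LYP-D3(BJ)/def2-SVP. On that footing, C4-H4 has covered 73% of the way to its product bond order at the transition state, and C5-H4 has covered 70% of the way to its product bond order. For the ring bond, C4-C5 has covered 59% of the way to its product bond order. For the nitrogen, N3-C4 has covered 5% of the way to its product bond order. Is the nitrogen's charge engaged at this point? The calculation gives a charge of -0.53 e on N3 at the reactant end of the path and a charge of -0.52 e on N3 at the transition state.

Which motion carries the molecule over the top? The saddle point has a single imaginary frequency of 530i cm-1, and of the stretching of the four forming and breaking bonds in the imaginary mode, C4-H4 makes up 82%. For the ring closure, of the stretching of the four forming and breaking bonds in the imaginary mode, N3-C4 makes up 2%. On the sequence, along the path C4-H4 changes before N3-C4, and along the path C4-C5 changes before N3-C4. As for the shape of the whole, the path runs in two stages through a single transition state, with no minimum between them.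

Only now does the height matter, and a convention has to be fixed: unless something else is named, an energy here is an electronic energy at M06-2X/def2-TZVP on geometries from B3LYP-D3(BJ)/def2-SVP in the gas phase, and a barrier is counted from the minimum at the reactant end of the path. The calculation gives a barrier of 72.4 kcal/mol in electronic energy above the minimum at the reactant end of the path at M06-2X/def2-TZVP//B3LYP-D3(BJ)/def2-SVP in the gas phase. For the whole step it gives a reaction energy of 57.0 kcal/mol in electronic energy between the minima at the two ends of the path at M06-2X/def2-TZVP//B3LYP-D3(BJ)/def2-SVP in the gas phase.

The guesses can then be taken one at a time. On the height: the blind forecast of 85.0 kcal/mol for the barrier in electronic energy above the minimum at the reactant end of the path at M06-2X/def2-TZVP//B3LYP-D3(BJ)/def2-SVP in the gas phase came out 12.6 kcal/mol too high. On the migrating hydrogen: the blind forecast of 1.45 Å for C4-H4 at the transition state came out 0.08 Å too short, which counts as a hit. On the ring closure: the forecast of 1.75 Å for N3-C4 came out 0.59 Å too short. For the position along the path the calculation says that on average the four forming and breaking bonds stand at 52% of their change in bond order. On that point, the blind forecast that the transition state would be late does not hold: this is a central transition state.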